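`CCC(=O)[C:6]1=[CH:3][O:9][C:8]1(C)C>>CCC(=O)[C:6]([CH:3]=[O:9])=[C:8](C)C`

`CC(=O)c1ccc([C:6]2=[CH:3][O:9][C:8]2(C)C)cc1>>CC(=O)c1ccc([C:6]([CH:3]=[O:9])=[C:8](C)C)cc1`

Read from left to right, both reactions drawn here are of one class: each is a four-electron ring opening of a 2H-oxete.

The propanoyl member and the 4-acetylphenyl member share the same ring and the same bond changes. Each starting material is a four-membered ring of one oxygen and three carbons, with one carbon-carbon double bond in it. Going round the ring, C6 is double-bonded to C3, C3 carries one hydrogen and is joined to O9, O9 is joined to C8, and C8 closes back onto C6. C8 also carries two methyl groups. The one bond that breaks as drawn is O9-C8, and no new connection forms between atoms. O9-C3 rises to a double bond. C6-C8 rises to a double bond. C3-C6 drops to a single bond.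

The one group that differs stands directly on C6, the ring carbon joined to both C3 and C8. C6 keeps the same three neighbours from start to finish, and it is the atom next to C8, the carbon that loses its bond to O9. In the propanoyl member that group is a three-carbon ketone chain, with its carbonyl carbon bonded straight to C6. In the 4-acetylphenyl member it is a benzene ring bonded to C6 through one ring carbon, with an acetyl group on the ring carbon opposite. Each product is an open-chain unsaturated aldehyde, with the aldehyde group and the differing group both on C6 and a dimethyl end at C8.

At 1.0 kcal/mol or less a gap counts as too close to call; one set of geometries, from the gas phase, serves both media; both members' barriers are counted from the reactant at its lowest located minimum; the numbers compared are electronic energies at B3LYP-D3(BJ)/def2-SVP. In the gas phase the barrier is 19.7 kcal/mol for the propanoyl member and 23.9 kcal/mol for the 4-acetylphenyl member: the propanoyl member has the lower barrier, by 4.2 kcal/mol. In a conductor-like polarizable continuum model of acetonitrile the calculation gives 17.9 kcal/mol for the propanoyl member and 21.6 kcal/mol for the 4-acetylphenyl member; between the two lies a gap of 3.7 kcal/mol, the propanoyl member being the lower. Set against the gas phase, the conductor-like model of acetonitrile moves the propanoyl member's barrier by -1.8 kcal/mol and the 4-acetylphenyl member's by -2.3 kcal/mol; taken as the 4-acetylphenyl member's barrier less the propanoyl member's, the gap is +4.2 kcal/mol in the gas phase and +3.7 kcal/mol in the conductor-like model of acetonitrile, a move of 0.5 kcal/mol. Taking the counted pairs of the class together, 368 pairs of 264 reactions, a barrier's move has a median size of 1.8 kcal/mol, a gap's move one of 0.4 kcal/mol, and eight of ten gaps move by no more than 0.9 kcal/mol; counted over the 296 pairs whose gap is called in the gas phase: the same order in the conductor-like model of acetonitrile in 287, the other order in none, too close to call in 9; the count takes in this pair too. As for a further pair of this class, the estimate of the gap in the conductor-like model of acetonitrile is the gap in the gas phase, to within 0.9 kcal/mol in eight cases of ten; against a gap's 0.4 kcal/mol, a barrier's own median move is 1.8 kcal/mol: twice as much or more; how true the continuum model is lies outside these numbers. This pair's own move of the gap, 0.5 kcal/mol, lies within the 0.9 kcal/mol that covers eight cases of ten; the propanoyl member has the lower barrier in the gas phase and in the conductor-like model of acetonitrile alike: the order holds.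

How often such an estimate holds was counted on some computed cases of the class; for further cases it may hold less often.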